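What has to happen in `COc1cccc([C:5]2=[CH:4][C@H:8]([SiH3:1])[CH:2]=[CH:3]2)c1>>COc1cccc([C:5]2=[CH:3][C@@H:2]([SiH3:1])[CH:8]=[CH:4]2)c1`, and how high is the barrier?

Start with the bonds at silicon: Si1-C2 forms and Si1-C8 breaks, so one bond is made and one is lost. Now look at the ring that carries them. Going round it, the atoms are C5, C4, C8, C2 and C3, and C3 is joined back to C5, which gives a five-membered carbon ring, a cyclopentadiene. C5 bears the methoxyphenyl group. C8 is the one saturated ring carbon of the reactant, and it holds the silyl group and a hydrogen. The double bonds as drawn are C5-C4 and C2-C3. C2 is bonded directly to C8, so the silyl group passes to a neighbouring ring atom.

With silicon on C2, that carbon is the saturated one, and C2-C3 drops to a single bond. C8 has lost silicon, and C8-C4 rises to a double bond. C4 now needs one bond fewer to C5, so C5-C4 drops to a single bond, and C3-C5 rises to a double bond. Each ring carbon ends up with four bonds, and both double bonds of the ring shift by one position in the same step. Read without labels, the two structures have the same connectivity and opposite configuration at the carbon bearing silicon, so the product as drawn is the mirror image of the reactant.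

The silyl group has to pass from C8 to C2, and the height of that passage is the next question. Each number in a solvent rests on single points at the gas-phase geometries, in electronic energy at B3LYP-D3(BJ)/def2-SVP, and is set against the gas phase; the barrier is counted from the minimum at the reactant end of the path; up to 0.5 kcal/mol counts as about the same. For this shift the calculation finds a barrier of 14.4 kcal/mol in the gas phase. C5 stays bonded to C4 and C3 on both sides of the arrow. For acetonitrile, the conductor-like model lowers the barrier by 0.4 kcal/mol; SMD lowers it by 0.3 kcal/mol: both count as about the same as in the gas phase. The silicon keeps its three hydrogens in the product as drawn. For toluene, the conductor-like model lowers the barrier by 0.2 kcal/mol; SMD lowers it by 0.1 kcal/mol: both count as about the same as in the gas phase. The methoxy group stays on its benzene ring, meta to the bond that leads to the five-membered ring. In the conductor-like model the barrier comes out about the same in acetonitrile and in toluene: 0.2 kcal/mol apart. C8 and C2 each carry one hydrogen on both sides of the arrow. The charges are IAO charges. The labelled atoms are the silicon Si1 and the ring carbons C2, C3, C4, C5 and C8; at them Si1-C2 forms, Si1-C8 breaks, C8-C4 and C3-C5 each rise to a double bond, and C2-C3 and C5-C4 each drop to a single bond. Signs aside, the labelled atoms bear about as much charge at the transition state as at the reactant end of the path. Take 100 steps computed alike whose labelled atoms bear about as much charge, signs aside, at the transition state: acetonitrile in the conductor-like model lowers the barrier in 46 of them, leaves it about the same in 36 and raises it in 18; this step is among the 36 with about the same barrier; in SMD acetonitrile leaves this step's barrier about the same.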